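How high is the barrier in this step? I turn to the drawing.

`[Rh+2:3]<-1<-2<-3<-4([O:6]C(C(C)(C)C)=[O:5])(<-[cH-]5[cH]4[cH]3[cH]1[cH]25)<-[n:1]1ccc2c(c1-c1cccc[cH:4]1)ccc(=O)n2C>>[Rh+2:3]<-1<-2<-3<-4<-5(<-[cH-]6[cH]1[cH]2[cH]4[cH]36)([c:4]1c(cccc1)-c1c2c(cc[n:1]51)n(c(=O)cc2)C)<-[O:6]=C([OH:5])C(C)(C)C`

The step is a carbon-hydrogen cleavage at rhodium in which a bound carboxylate takes the hydrogen. Arrows mark atoms through which ligands lend electrons to the metal, and arrows from neighbouring carbons stand together for one side-on hold. I trust one source for all I use here. Behind both energies and geometries stands a neural network potential, OrbMol v2.

What sits on the metal? At the start Rh3 bears cyclopentadienyl and pivalate. O6 holds Rh3, and O5 is the carbonyl oxygen of the same pivalate. The third ligand comes in through N1. N1 sits in a pyridine ring, and a methylated pyridone ring is fused to it. A phenyl ring hangs on the carbon beside N1. C4 is an ortho carbon of that phenyl ring, and H4 sits on C4.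

Which atoms move? By the drawing, Rh3-C4 and H4-O5 form, and C4-H4 breaks. In the end form, Rh3, N1 and C4 belong to one new ring, and the pivalic acid stays on the metal through O6.

Now the drawing leaves me some questions. Where is C4 before anything happens? At the start C4 is within reach of Rh3, a contact that is not drawn. What charge do I carry? The complex is a singly charged cation, computed without a counterion. What stays outside the barrier? Opening the carboxylate chelate comes before this step and is not in the barrier. Electronic energies contain no zero-point energy, and a hydrogen moves in this step.

I walk through the three points, starting with the ring that forms. In the first minimum Rh3-C4 is 2.53 Å, at the saddle point 2.20 Å, in the second minimum 2.02 Å. Then I follow the hydrogen. C4-H4 is 1.09 Å in the first minimum and 1.31 Å at the saddle point. H4-O5 is 1.35 Å in the transition structure and 0.98 Å in the second minimum. The angle C4-H4-O5 is 165° in the transition structure. Then I check the other contacts on the metal. Rh3-O6 is 2.02 Å in the first minimum, 2.06 Å in the transition state and 2.14 Å in the second minimum. Rh3-N1 stays at 2.08 Å throughout. At the transition state the angle O6-Rh3-C4 comes to 101°. The angle N1-Rh3-C4 goes from 77° in the transition structure to 79° in the second minimum.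

I still need to settle the level of the numbers. OrbMol v2 approximates ωB97M-V/def2-TZVPD, and a small network taught at this level on like steps corrected its electronic energies. I turn to the energies now. Numbers mean gas-phase electronic energy, counted from the starting form. My first question gets its answer: I find a climb of 5.5 kcal/mol to the saddle point. A single starting conformer stands behind the barrier. The step ends 12.2 kcal/mol below its start, and from that end I read a return barrier of 17.7 kcal/mol.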